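The bonds to be made and broken are read off the reaction as drawn: `COC(=O)[N-:2]/[N+:7](C)=[N:1]/C.c1cc([C:9]#[CH:5])co1>>COC(=O)[N:2]1[N:7](C)[N:1](C)[C:9](c2ccoc2)=[CH:5]1`. As drawn, from left to right, this step is a 1,3-dipolar cycloaddition of an azimine to an alkyne. Two bonds form, N1-C9 and N2-C5, and no atom leaves either molecule. N1-N7 drops to a single bond, and C9-C5 drops from a triple to a double bond. N7-N2 is drawn as a single bond on both sides of the arrow.

The azimine is an open chain of three nitrogen atoms, with N7 in the middle and N2 and N1 at the ends. N2 carries the formal negative charge and a methoxycarbonyl group, attached through its carbonyl carbon. N7 carries the formal positive charge and a methyl group. N1 is joined to N7 by the drawn double bond and also carries a methyl group. The alkyne has two reacting carbons. C5 is the terminal carbon and bears one hydrogen, while C9 bears a furan ring. This ring has five atoms, one of them oxygen, and it is attached through a ring carbon that is not bonded to the oxygen. The furan ring and the ester group keep all their drawn bonds.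

The pairing of the ends is fixed by the drawn product: N1, with its methyl group, bonds to C9, the carbon with the furan ring, and N2, with its ester group, bonds to C5, the carbon with the hydrogen. At the saddle point, N1, N7, N2, C5 and C9 form a ring of five atoms. The product holds a new five-membered ring of three nitrogen atoms in a row and two carbon atoms, with the double bond between C9 and C5 and a neutral formal charge at every ring atom.

B3LYP-D3(BJ)/def2-SVP for energies, geometries and harmonic frequencies alike, ideal gases at 298.15 K and 1 atm each; in this class two molecules meet at the saddle point, and barriers count from the separated molecules. Added here are the changes in zero-point energy and thermal enthalpy and the entropy term, which is minus the temperature times the change in entropy. In electronic energy 6.2 kcal/mol, in free energy 19.9 kcal/mol: this reaction's correction comes to +13.7 kcal/mol. Two molecules become one unit at the saddle point, so free motion turns into vibration: the entropy term alone comes to +13.3 kcal/mol. Four in five of 338 counted reactions of the class show a correction from +12.1 kcal/mol to +14.7 kcal/mol, median +13.7 kcal/mol; here it lies inside that range. For a further reaction of the class: its electronic barrier plus 13.7 kcal/mol, margin 1.6 kcal/mol: enough in at least four of five counted reactions. Here: 6.2 kcal/mol plus 13.7 kcal/mol makes 19.9 kcal/mol, against 19.9 kcal/mol computed: 0.0 kcal/mol apart, inside the margin.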